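`Clc1ccccc1[C:4]#[N+:6][S-:5].CS[CH:8]=[CH2:9]>>CS[C@H:8]1[C:4](c2ccccc2Cl)=[N:6][S:5][CH2:9]1`

`[CH:4]#[N+:6][S-:5].CS[CH:8]=[CH2:9]>>CS[C@H:8]1[CH:4]=[N:6][S:5][CH2:9]1`

Each of the two reactions drawn here, read from left to right, is a 1,3-dipolar cycloaddition of a nitrile sulfide to an alkene.

Both the 2-chlorophenyl member and the hydrogen member start from the same alkene, methyl vinyl sulfide: C8 carries the sulfur of the methylthio group, and C9 is the bare methylene end. Both also use the same three-atom chain in the nitrile sulfide, C4, N6 and S5, drawn with a triple bond between C4 and N6, a positive charge on N6 and a negative charge on the end atom S5. Two bonds form in each reaction: C4-C8 and S5-C9. No bond breaks outright as drawn; C4-N6 is drawn double in the product, and C8-C9 is drawn single. The one change between the members is the group on C4: in the 2-chlorophenyl member a benzene ring joined through one ring carbon, with chlorine on the neighbouring ring carbon, and in the hydrogen member a plain hydrogen. That group sits directly on C4, a reacting atom and one end of the new C4-C8 bond. Each product is a five-membered ring of C4, N6, S5, C9 and C8. The methylthio group stays on C8, C9 is a methylene between C8 and S5, and the varied group stays on C4.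

Either member's barrier starts from the separated molecules; two barriers that lie 1.0 kcal/mol or less apart count as too close to call; the barriers are given in electronic energy, in the gas phase; one set of geometries, from B3LYP-D3(BJ)/def2-SVP, serves both levels.

At B3LYP-D3(BJ)/def2-SVP, the 2-chlorophenyl member has a barrier of 6.0 kcal/mol and the hydrogen member one of 5.9 kcal/mol, a gap of 0.1 kcal/mol: too close to call.

At B3LYP-D3(BJ)/def2-TZVP one finds a barrier of 9.5 kcal/mol for the 2-chlorophenyl member and of 8.3 kcal/mol for the hydrogen member: the hydrogen member has the lower barrier, by 1.2 kcal/mol.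

Set against B3LYP-D3(BJ)/def2-SVP, B3LYP-D3(BJ)/def2-TZVP moves the 2-chlorophenyl member's barrier by +3.5 kcal/mol and the hydrogen member's by +2.4 kcal/mol; taken as the hydrogen member's barrier less the 2-chlorophenyl member's, the gap is -0.1 kcal/mol at B3LYP-D3(BJ)/def2-SVP and -1.2 kcal/mol at B3LYP-D3(BJ)/def2-TZVP, a move of 1.1 kcal/mol.

Over 522 counted pairs, made of 364 reactions of this class, a barrier's move has a median size of 2.7 kcal/mol, a gap's move one of 0.4 kcal/mol, and eight of ten gaps move by no more than 0.8 kcal/mol; 284 of the pairs have a gap that is called at B3LYP-D3(BJ)/def2-SVP: at B3LYP-D3(BJ)/def2-TZVP the order is kept in 254 of these, turned round in none and too close to call in 30; the count takes in this pair too.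

When a further pair of the class is taken up, carry the gap over from B3LYP-D3(BJ)/def2-SVP to B3LYP-D3(BJ)/def2-TZVP unchanged and allow 0.8 kcal/mol, which covers eight cases of ten; a single barrier is another matter: its median move, 2.7 kcal/mol, is at least twice the gap's, 0.4 kcal/mol; how true either level is lies outside these numbers.

This pair's own move of the gap, 1.1 kcal/mol, lies beyond the 0.8 kcal/mol that covers eight cases of ten; and an order that cannot be called at B3LYP-D3(BJ)/def2-SVP is called at B3LYP-D3(BJ)/def2-TZVP: the lower barrier is the hydrogen member's.

How often such an estimate holds was counted on some computed cases of the class; for further cases it may hold less often.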